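Two new bonds have to be made in `COC(=O)C[N:2]=[N+:6]=[N-:4].C1COC([C:7]#[CH:9])O1>>COC(=O)C[n:2]1[n:6][n:4][c:7](C2OCCO2)[cH:9]1`: N2-C9 and N4-C7. Nothing is drawn as breaking outright. What you do see is that N2-N6, N6-N4 and C9-C7 all carry multiple bonds on the left, and that each of them ends up inside a new ring. You start with two molecules and finish with one. Read the atoms off one by one. N2 is the azide nitrogen that holds the methylene group, and that methylene leads on to the ester group. N6 is the central nitrogen with the formal plus charge, and N4 is the terminal nitrogen with the formal minus charge. On the other molecule, C9 is the alkyne carbon that bears the hydrogen, and C7 is the carbon that bears the ring with two oxygen atoms. The ester group and that ring with its two oxygen atoms are drawn alike on both sides. So N2 pairs with C9, N4 pairs with C7, and the chain N2, N6, N4 closes with C7 and C9 into the new ring.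

As drawn, from left to right, this step is a 1,3-dipolar cycloaddition of an azide to an alkyne.

Two conventions now. The level is B3LYP-D3(BJ)/def2-SVP in the gas phase, the energies are given in electronic energy and a barrier is counted from the complex of the two partners, unless something else is named. The bond orders are of Wiberg's kind, in the IAO basis.

Now walk along the path from the azide and the alkyne towards the ring. Keep your eye on N2-C9 and N4-C7. The point at 26% of the stretch of the path in which the bonds change has an electronic energy at B3LYP-D3(BJ)/def2-SVP in the gas phase of 20.7 kcal/mol above the complex of the two partners, with 2.23 Å for N2-C9 (bond order 0.24), 2.23 Å for N4-C7 (0.24).

Where does the transition state lie? The transition state comes at 29% of the stretch of the path in which the bonds change. And how high is it? The calculation gives a 20.8 kcal/mol barrier at B3LYP-D3(BJ)/def2-SVP in the gas phase, in electronic energy, above the complex of the two partners. Beside it stands a 23.1 kcal/mol barrier at ωB97M-V/def2-TZVP//B3LYP-D3(BJ)/def2-SVP in the gas phase, in electronic energy, above the complex of the two partners. How far have the forming bonds come by then? At the transition state the two forming bonds stand, on average, at 22% of their change in bond order; under 40% counts as early and over 60% as late, so it is early; the per cent of the stretch measures something else, the place on the way. Which of the two has come further there, N2-C9 or N4-C7? N2-C9 and N4-C7 are about equally far along at the transition state. And over the whole stretch, do they change together, or does one run ahead of the other? Along the path N2-C9 and N4-C7 change together.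

Stay with N2 and N4, and look at their distances to C9 and C7 again. The point at 48% of the stretch of the path in which the bonds change has an electronic energy at B3LYP-D3(BJ)/def2-SVP in the gas phase of 15.1 kcal/mol above the complex of the two partners, with 1.99 Å for N2-C9 (bond order 0.54), 1.97 Å for N4-C7 (0.56). The point at 48% of that stretch is not the path's end: its energy stands 84.4 kcal/mol above the minimum at the product end of the path. The step comes to a -69.3 kcal/mol reaction energy at B3LYP-D3(BJ)/def2-SVP in the gas phase, in electronic energy, between the minima at the two ends of the path.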